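Two bonds have to break in `N#Cc1ccc(-[n:6]2[n:4][n:9][c:7](-c3ccccc3)[n:3]2)cc1>>N#Cc1ccc([N-:6][N+:3]#[C:7]c2ccccc2)cc1.[N:4]#[N:9]`: C7-N9 and N6-N4. As drawn, from left to right, this step is a loss of dinitrogen from a 2,5-disubstituted tetrazole to a nitrile imine. Nothing new has to be made between atoms that start apart: every pair of atoms joined on the right-hand side is already joined in the ring on the left.

Take the reactant, `N#Cc1ccc(-[n:6]2[n:4][n:9][c:7](-c3ccccc3)[n:3]2)cc1`, and walk round its five-membered ring. It runs N6, N4, N9, C7, N3 and back to N6, which makes four nitrogens and one carbon. Two of these five atoms carry a group. N6 carries a benzene ring, and that benzene ring has a cyano group para to N6. C7 carries a plain phenyl group. N4, N9 and N3 carry no group at all. N4 and N9 are neighbours, and they are the pair that leaves. N3 stands between the two substituted atoms, bonded to C7 on one side and to N6 on the other.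

Now make the two cuts on the drawing. C7-N9 breaks on one side of the pair and N6-N4 breaks on the other, and the ring is open in two places. N4 and N9 come away as `[N:4]#[N:9]`, and N4-N9 is drawn there as a triple bond. Everything else stays in one piece as `N#Cc1ccc([N-:6][N+:3]#[C:7]c2ccccc2)cc1`, an open chain of N6, N3 and C7 in a row. The cyano-bearing benzene ring stays on N6 and the phenyl group stays on C7, so each end of the chain keeps the group it had in the ring. In that chain, C7-N3 is drawn as a triple bond. N6 carries the formal negative charge and N3 the formal positive charge, while the molecule as a whole stays neutral. The cyano group at the far end of the benzene ring is drawn the same on both sides of the arrow. One molecule goes in and two come out.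

At B3LYP-D3(BJ)/def2-SVP in the gas phase: electronic energies, counted from the minimum at the reactant end of the path; a bond's progress is the share made of its change in Wiberg bond order between the path's two ends. 36.3 kcal/mol up to the saddle point, +15.1 kcal/mol from end to end of the path. The saddle point in numbers: C7-N9 1.78 Å (bond order 0.52) and N6-N4 2.23 Å (bond order 0.28). There the two breaking bonds have come 69% of their way on the mean; in its class, 74 steps computed alike, the median is 68% and eight of ten lie between 67% and 71%: this step lies inside that span. Of these steps the half with a reaction energy of +20.4 kcal/mol or under has its saddle points at a median of 68%, the other half at 69%: within a point of each other: in this class the two halves do not part; this step is of the less uphill half. Three classes, computed alike and ordered by their median reaction energies, each with that median and, behind it, the median of how far the bonds have come at its saddle points: 222 steps of the kind a diimide reduction of an alkene: -71.4 kcal/mol, 21%; 434 steps of the kind a 1,3-dipolar cycloaddition of an azide to an alkene: -21.0 kcal/mol, 35%; this step's own class, 74 steps: +20.4 kcal/mol, 68%. Within 3 points of the median of this step's class: there lie eight of ten or more of its steps, and so much a next step of the class has to allow for.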